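A: The forecaster could see the structures, the bonds that change, the level and the medium. It could see no number of the calculation. The reaction as drawn is `Clc1ccc([C@]23CCCC[C@@H]2C[N@@+:4]([CH2:3][CH:1]=[CH2:2])([O-:7])C3)cc1Cl>>[N:4]1([O:7][CH2:2][CH:1]=[CH2:3])C[C@@H]2[C@](c3cc(c(Cl)cc3)Cl)(CCCC2)C1`.

B: What can be read off that drawing?

A: In the reactant, N4 sits in a ring and carries a formal positive charge, and O7 on it carries a formal negative charge. N4 also bears the allyl group through C3, and C2-C1 is the double bond of that group. In the product, O7 bears the allyl group through C2. So C2-O7 forms and C3-N4 breaks, while C1-C3 turns into a double bond and C2-C1 turns into a single bond.

In kind, the step is a [2,3]-sigmatropic shift of an N-allyl amine oxide.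

B: What did the forecaster make of the barrier?

A: The forecaster reasoned that the anionic O7 should attack C2. It argued that the bond from C3 to the cationic nitrogen should be a good leaving-group bond. The forecaster reasoned that discharging the nitrogen-oxygen dipole should make the step clearly exothermic. It concluded that the step should proceed readily.

B: And the two changing bonds?

A: The forecaster thought that the cationic nitrogen should let go early. It expected C3-N4 to be clearly stretched for that reason. The forecaster reasoned that O7 should need little approach as a strong nucleophile in an exothermic step. It expected C2-O7 to be long.

B: What stands behind the numbers?

A: The origin of the coordinates and energies is a neural network potential, OrbMol v2. Barriers count from the starting minimum, as gas-phase electronic energy.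

B: What is the barrier?

A: For this step the computation finds a barrier that comes to 21.2 kcal/mol. The blind forecast of 16.0 kcal/mol for the barrier turned out 5.2 kcal/mol too low. The path started from a single initial conformer.

B: What separates the two sides in energy?

A: The step comes with a -12.3 kcal/mol reaction energy between the minima at either end.

B: How far have the bonds changed at the transition state?

A: GFN2-xTB yielded the bond orders, of Wiberg's kind. The allyl carbons show C1-C3 with a bond order of 1.45 in the transition structure and C2-C1 with a bond order of 1.48. The two bonds drawn as forming and breaking have C2-O7 with a bond order of 0.38 and C3-N4 with a bond order of 0.38.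

B: Now the lengths, beginning with the bond that breaks.

A: The optimised structures give C3-N4 measuring 1.51 Å at the path's start and C3-N4 at 2.01 Å at the saddle point. The guess of 1.95 Å for C3-N4 turned out 0.06 Å too short.

B: And the bond that forms?

A: The computed geometries show C2-O7 at 1.43 Å at the end of the path and C2-O7 at 2.02 Å at the saddle point. The forecast of 2.10 Å for C2-O7 proved 0.08 Å too long. The potential imitates ωB97M-V/def2-TZVPD. One shift fitted to DFT on similar steps lowered the energy of the saddle point by three tenths of a kcal/mol.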